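Bonds to make and break in `C[C:9]1=[CH:8][CH2:6][C:11](C(=O)C(F)(F)F)=[CH:2][CH2:4]1>>C[c:9]1[cH:8][cH:6][c:11](C(=O)C(F)(F)F)[cH:2][cH:4]1.[H][H]`: H6-H4 forms, H6-C6 and C4-H4 break. The step drawn here, read from left to right, is a loss of dihydrogen from a cyclohexa-1,4-diene to an arene. The reactant is a six-membered carbon ring with two ring double bonds, C8-C9 and C2-C11. Its two methylene carbons are C6 and C4, each carrying two hydrogens; H6 on C6 and H4 on C4 are the pair that leaves. C6 is bonded to C8 and C11, and C4 is bonded to C2 and C9, so the two methylene carbons stand opposite each other in the ring. C9 carries a methyl group. C11 carries a trifluoroacetyl group, a ketone carbonyl with a trifluoromethyl group on it. Both substituted carbons are alkene carbons, and each is bonded directly to a methylene carbon: C11 to C6, C9 to C4. What is new in the arene product is the six-membered arene ring itself: C6 and C4 each keep one hydrogen, and C6-C8, C6-C11, C9-C4 and C4-C2 gain double-bond character. Both barriers are electronic energies in the gas phase, counted from the reactant at its lowest located minimum, on geometries from B3LYP-D3(BJ)/def2-SVP. 46.4 kcal/mol at B3LYP-D3(BJ)/def2-SVP, 50.3 kcal/mol at ωB97M-V/def2-TZVP: this step's barrier moves by +3.9 kcal/mol between the two. In its class 117 steps are computed alike, median move +3.7 kcal/mol; the middle eight tenths reach from +3.2 kcal/mol to +4.0 kcal/mol: this step lies inside that span. For a next step computed alike expect the barrier at ωB97M-V/def2-TZVP within 0.5 kcal/mol of its barrier at B3LYP-D3(BJ)/def2-SVP plus the class's median: for eight of ten or more of the counted steps the allowance was enough. By themselves this step's two barriers differ by 3.9 kcal/mol; adding the median gives 50.1 kcal/mol and leaves 0.2 kcal/mol: within the allowance. This step is one of the 117 steps counted.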